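I start with what is drawn. One reactant is `COC(=O)[C:1](C#N)=[N+:4]=[N-:7]`. C1 carries a methyl ester group and a cyano group, and it is doubly bonded to N4. N4 bears the formal positive charge, and the terminal N7 bears the negative one. The other reactant is `CO[CH:8]=[CH2:9]`. C8 carries a methoxy group and one hydrogen. C9 is a plain methylene end.

Now the product, `COC(=O)[C@@:1]1(C#N)[N:4]=[N:7][C@H:8](OC)[CH2:9]1`. I trace its ring atom by atom: C1, N4, N7, C8, C9, back to C1. Two bonds are new. C1-C9 forms. N7-C8 forms. The bond C1-N4 drops to a single bond. The bond C9-C8 drops to a single bond as well. The methoxy carbon ends up next to nitrogen, and the methylene carbon ends up on the carbon with the ester and the cyano group. Both C1 and C8 are stereocentres in the product.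

At the saddle point the reacting atoms form a ring of five atoms, and the ester carbonyl group is s-cis to the reacting C1-N4 double bond. The saddle point and the minima on both sides were optimised at B3LYP-D3(BJ)/def2-SVP. Every other level is a single point on those geometries.

What do I want to know? How high is the barrier at the geometry's own level? What does each of the other levels give for it? And how large is the shift of each against the geometry's own level?

I fix the convention before any energy: energies are given in electronic energy at B3LYP-D3(BJ)/def2-SVP in the gas phase, unless something else is named, and a barrier is counted from the separated molecules.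

I take the barriers all at once, and the barrier in electronic energy above the separated molecules in the gas phase, always with the saddle point and the minima on both sides as optimised at B3LYP-D3(BJ)/def2-SVP, comes to 19.5 kcal/mol at B3LYP-D3(BJ)/def2-SVP, 24.3 kcal/mol at B3LYP/6-31G(d), 21.9 kcal/mol at B3LYP-D3(BJ)/def2-TZVP, 22.4 kcal/mol at M06-2X/6-31G(d), 26.7 kcal/mol at M06-2X/def2-TZVP and 23.8 kcal/mol at ωB97X-D/def2-SVP.

Next the reaction energies, in a paragraph of their own. The geometry's own level has a reaction energy in electronic energy between the separate, relaxed molecules of the two sides at B3LYP-D3(BJ)/def2-SVP in the gas phase that comes to -22.3 kcal/mol. Next I note a reaction energy in electronic energy between the separate, relaxed molecules of the two sides at B3LYP/6-31G(d)//B3LYP-D3(BJ)/def2-SVP in the gas phase that comes to -20.0 kcal/mol. Then comes a reaction energy in electronic energy between the separate, relaxed molecules of the two sides at B3LYP-D3(BJ)/def2-TZVP//B3LYP-D3(BJ)/def2-SVP in the gas phase that comes to -18.1 kcal/mol. I move on to a reaction energy in electronic energy between the separate, relaxed molecules of the two sides at M06-2X/6-31G(d)//B3LYP-D3(BJ)/def2-SVP in the gas phase that comes to -31.2 kcal/mol. Beside it stands a reaction energy in electronic energy between the separate, relaxed molecules of the two sides at M06-2X/def2-TZVP//B3LYP-D3(BJ)/def2-SVP in the gas phase that comes to -23.9 kcal/mol. The list closes with a reaction energy in electronic energy between the separate, relaxed molecules of the two sides at ωB97X-D/def2-SVP//B3LYP-D3(BJ)/def2-SVP in the gas phase that comes to -28.5 kcal/mol.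

Now the shifts of the barrier, in the same order of levels. Set against B3LYP-D3(BJ)/def2-SVP, B3LYP/6-31G(d)//B3LYP-D3(BJ)/def2-SVP raises the barrier, counted from the separated molecules, by 4.8 kcal/mol, both in electronic energy in the gas phase. Set against B3LYP-D3(BJ)/def2-SVP, B3LYP-D3(BJ)/def2-TZVP//B3LYP-D3(BJ)/def2-SVP raises the barrier, counted from the separated molecules, by 2.4 kcal/mol, both in electronic energy in the gas phase. Set against B3LYP-D3(BJ)/def2-SVP, M06-2X/6-31G(d)//B3LYP-D3(BJ)/def2-SVP raises the barrier, counted from the separated molecules, by 2.9 kcal/mol, both in electronic energy in the gas phase. Set against B3LYP-D3(BJ)/def2-SVP, M06-2X/def2-TZVP//B3LYP-D3(BJ)/def2-SVP raises the barrier, counted from the separated molecules, by 7.2 kcal/mol, both in electronic energy in the gas phase. Set against B3LYP-D3(BJ)/def2-SVP, ωB97X-D/def2-SVP//B3LYP-D3(BJ)/def2-SVP raises the barrier, counted from the separated molecules, by 4.3 kcal/mol, both in electronic energy in the gas phase.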